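What does it cost a tert-butyl carbamate to come apart on its own, with no second molecule involved?

The step as drawn: `CC(C)[C@H](NC(=O)/C=C/c1ccccc1)N(C(=S)Nc1ccccc1)[C:7](=[O:2])[O:9][C:8](C)(C)[CH3:1]>>CC(C)[C@H](NC(=O)/C=C/c1ccccc1)N(C(=S)Nc1ccccc1)[C:7]([OH:2])=[O:9].C[C:8](C)=[CH2:1]`

In kind, the step is a loss of isobutene from a tert-butyl carbamate.

Read the labels on the left side. C7 is the carbonyl carbon of the carbamate: it holds O2 by a double bond, O9 by a single bond, and a nitrogen. That nitrogen also bears a thiocarbonyl carbon with an anilino group on it, and a stereocentre with an isopropyl group and a cinnamoyl amide. O9 joins C7 to C8, the quaternary carbon of the tert-butyl group. C1 is one of the three methyl carbons on C8, and H1 is one of the hydrogens on C1.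

Now the right side. O2-H1 forms, O9-C8 breaks and C1-H1 breaks. C7-O2 falls to a single bond, C7-O9 rises to a double bond, and C8-C1 becomes double.

In what follows, GFN2-xTB yielded the bond orders, of Wiberg's kind.

At the saddle point, how far apart are O9 and C8? Does H1 sit nearer C1 or nearer O2? And what has become of C7-O2, C7-O9 and C8-C1?

For the two bonds that break, the calculation yields O9-C8 at 1.47 Å at the reactant end and C1-H1 at 1.09 Å at the path's start. Against these, the optimised saddle point shows 1.43 Å for O2-H1 and 2.24 Å for O9-C8 and 1.24 Å for C1-H1 in the transition structure. The finished hydroxyl group has O2-H1 at 0.98 Å at the end of the path.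

The two bonds that break show an O9-C8 bond order of 0.17 in the transition structure and a C1-H1 bond order of 0.56. The forming bond shows an O2-H1 bond order of 0.26. The two carbon-oxygen bonds on C7 show a C7-O2 bond order of 1.38 and a C7-O9 bond order of 1.45. The isobutene fragment shows a C8-C1 bond order of 1.36.

That leaves the cost.

The structures and energies are those of a neural network potential, OrbMol v2. The potential aims to copy ωB97M-V with def2-TZVPD. Every electronic energy includes a correction from a small network taught on similar steps at the potential's target DFT level.

For the energies, counting starts at the minimum at the start of the path, in gas-phase electronic energy.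

How high is the climb? The calculation puts this step at a barrier of 38.6 kcal/mol. The path was followed from one initial conformer.

And where does the step finish? As drawn, it closes with a reaction energy of 10.0 kcal/mol, between the two end minima, with the products still together as one complex. Electronic energies hold no zero-point energy, and a hydrogen moves in this step. A hydrogen bond that is not drawn joins a hydrogen on nitrogen to O9 at all three points.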